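Let us put the step on the board: `[N-:8]=[N+:7]=[O:1].CN(C)C(=O)[C:2](C)=[CH2:4]>>CN(C)C(=O)[C@:2]1(C)[O:1][N:7]=[N:8][CH2:4]1`. Two bonds have to be made, O1-C2 and N8-C4, and no bond breaks outright. In the three-atom chain, O1 and N8 are the two ends and N7 is the middle. C2 carries the methyl group and the dimethylamide group, and C4 is the methylene end of the alkene. C2-C4 drops to a single bond, O1-N7 drops to a single bond, and a ring of five atoms closes, with O1, N7, N8, C4 and C2 in it. The step drawn here, read from left to right, is a 1,3-dipolar cycloaddition of nitrous oxide to an alkene.

Now for the saddle point between these two ends. How high is it? When a colleague quotes the barrier for this step, which number do we hear, and what stands behind it? How does that number move as we go from one kind of energy to the next? Let us fix our footing. Energies are given in electronic energy at ωB97M-V/def2-TZVP//B3LYP-D3(BJ)/def2-SVP in the gas phase and a barrier is counted from the separated molecules, unless something else is named. For our step, the climb to the saddle point comes out as a barrier of 31.7 kcal/mol at ωB97M-V/def2-TZVP//B3LYP-D3(BJ)/def2-SVP in the gas phase, in electronic energy, above the separated molecules.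

We start up the ladder from this bare electronic value. The next rung is zero-point energy, and here we write down a barrier of 32.9 kcal/mol at ωB97M-V/def2-TZVP//B3LYP-D3(BJ)/def2-SVP in the gas phase, in electronic energy with zero-point energy, above the separated molecules. Going from electronic energy to electronic energy with zero-point energy at B3LYP-D3(BJ)/def2-SVP in the gas phase raises the barrier, counted from the separated molecules, by 1.2 kcal/mol.

Then comes enthalpy. The enthalpy of activation is the heat taken up at constant pressure in passing from the separated molecules to the transition state. For our step the calculation places a barrier of 32.1 kcal/mol at ωB97M-V/def2-TZVP//B3LYP-D3(BJ)/def2-SVP in the gas phase, in enthalpy, above the separated molecules. Going from electronic energy to enthalpy at B3LYP-D3(BJ)/def2-SVP in the gas phase moves the barrier, counted from the separated molecules, by 0.4 kcal/mol: the two values count as about the same.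

Now we turn to free energy, with the low modes treated harmonically. Here we have a barrier of 44.0 kcal/mol at ωB97M-V/def2-TZVP//B3LYP-D3(BJ)/def2-SVP in the gas phase, in free energy (harmonic, 1 atm), above the separated molecules. Going from electronic energy to free energy (harmonic, 1 atm) at B3LYP-D3(BJ)/def2-SVP in the gas phase raises the barrier, counted from the separated molecules, by 12.3 kcal/mol.

What becomes of that figure when the low modes are handled after Grimme? The board now carries a barrier of 44.3 kcal/mol at ωB97M-V/def2-TZVP//B3LYP-D3(BJ)/def2-SVP in the gas phase, in free energy (low modes after Grimme, 1 atm), above the separated molecules. Going from electronic energy to free energy (low modes after Grimme, 1 atm) at B3LYP-D3(BJ)/def2-SVP in the gas phase raises the barrier, counted from the separated molecules, by 12.6 kcal/mol.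

The standard state is the last choice on our ladder. With the other standard state, the harmonic treatment comes to a barrier of 42.1 kcal/mol at ωB97M-V/def2-TZVP//B3LYP-D3(BJ)/def2-SVP in the gas phase, in free energy (harmonic, 1 M), above the separated molecules. The treatment after Grimme comes to a barrier of 42.4 kcal/mol at ωB97M-V/def2-TZVP//B3LYP-D3(BJ)/def2-SVP in the gas phase, in free energy (low modes after Grimme, 1 M), above the separated molecules.

Where does the step lead? The step has a -8.9 kcal/mol reaction energy at ωB97M-V/def2-TZVP//B3LYP-D3(BJ)/def2-SVP in the gas phase, in electronic energy, between the minima at the two ends of the path. It shows a -3.8 kcal/mol reaction energy at B3LYP-D3(BJ)/def2-SVP in the gas phase, in electronic energy, between the minima at the two ends of the path.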